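This case sets one blind forecast against one calculation, and the terms of the comparison deserve stating at the outset. The forecaster could see the drawn structures, the bonds that change and the question put to it. It could see no energy, no length, no charge and no orbital of the calculation.

The step as drawn is `N#Cc1cccc([N:8]=[N+:1]=[N-:6])c1.C[C:3]#[C:4]C(F)F>>C[c:3]1[n:8](-c2cccc(C#N)c2)[n:1][n:6][c:4]1C(F)F`. As drawn, from left to right, this step is a 1,3-dipolar cycloaddition of an azide to an alkyne. Partner A is `N#Cc1cccc([N:8]=[N+:1]=[N-:6])c1`, which bears N1, N6 and N8, and partner B is `C[C:3]#[C:4]C(F)F`, which bears C3 and C4. In partner A the chain N8, N1, N6 is attached to the aryl ring through N8, and a cyano group stands meta to it on that ring. In partner B, C3 bears a methyl group and C4 a difluoromethyl group, with a triple bond between them. Two bonds form, N8-C3 and N6-C4, and a ring of five atoms closes: C3, N8, N1, N6, C4. The aryl ring stays on N8 in the product, and the formal charges on N1 and N6 are gone.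

From these structures the forecaster reasoned that the cyano group would pull electron density out of the azide. It thought that the difluoromethyl group would withdraw density from C4 and that the methyl group would donate weakly to C3. The forecaster mistook N6 for the nucleophilic end, which in an azide is the substituted nitrogen, here N8, and reasoned that N6 should attack C4 as the more electron-poor carbon. It expected N6-C4 to be the shorter forming bond at the transition state. On the same premise it judged N8-C3 less favoured electronically and expected that bond to be the longer one. It expected both forming bonds to be still long at that point. The forecaster argued that the alkyne would have to bend and that the azide would have to give up part of its delocalization before the new bonds repaid the cost. It expected little help from the electronic effects of the substituents, and it expected substitution at both alkyne carbons to add to the climb. The forecaster expected a central transition state on the path.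

For the calculation, what follows is electronic energy at ωB97M-V/def2-TZVP on geometries from B3LYP-D3(BJ)/def2-SVP in the gas phase, with each barrier counted from the complex of the two partners, wherever nothing else is named. How high is the climb from the complex? The calculation gives a 25.1 kcal/mol barrier above the complex of the two partners, in electronic energy at ωB97M-V/def2-TZVP//B3LYP-D3(BJ)/def2-SVP in the gas phase. The blind forecast of 24.0 kcal/mol for the barrier in electronic energy above the complex of the two partners at ωB97M-V/def2-TZVP//B3LYP-D3(BJ)/def2-SVP in the gas phase turned out 1.1 kcal/mol too low, which counts as a hit. The full step carries a -67.3 kcal/mol reaction energy between the minima at the two ends of the path, in electronic energy at ωB97M-V/def2-TZVP//B3LYP-D3(BJ)/def2-SVP in the gas phase.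

What do the frontier orbitals of the two partners offer? Across the two pairings, the gap from the HOMO of partner B to the LUMO of partner A at B3LYP-D3(BJ)/def2-SVP, 5.8 eV, is smaller than the gap from the HOMO of partner A to the LUMO of partner B at B3LYP-D3(BJ)/def2-SVP, 7.2 eV. Behind that comparison stand the HOMO of partner B at -7.8 eV at B3LYP-D3(BJ)/def2-SVP and the LUMO of partner A at -2.0 eV at B3LYP-D3(BJ)/def2-SVP.

What does the saddle point look like? The optimised structure has an N8-C3 distance of 2.30 Å at the transition state. The forecast of 2.32 Å for N8-C3 turned out 0.02 Å too long, which counts as a hit. At the other new bond it has an N6-C4 distance of 2.09 Å. The forecast of 2.18 Å for N6-C4 turned out 0.09 Å too long, which counts as a hit. Side by side, N8-C3 at the transition state, 2.30 Å, is longer than N6-C4, 2.09 Å. In the finished ring the calculation has an N8-C3 distance of 1.37 Å at the product end of the path and an N6-C4 distance of 1.36 Å.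

Bond orders come next, and bond orders are Wiberg bond orders in the IAO basis and charges are IAO charges, at B3LYP-D3(BJ)/def2-SVP. The bond order of N6-C4 at the transition state, 0.32, is larger than that of N8-C3, 0.23. Among the bonds already present, the calculation has N8-N1 with a bond order of 1.41 at the transition state, N1-N6 with a bond order of 2.12 and C3-C4 with a bond order of 2.45. Along the path the bonds change in one stage.

How much charge has moved between the partners? Partner B has given up 0.05 e of charge at the transition state, and partner A has taken up 0.05 e of charge at the transition state. On the azide side the computed values are a charge of -0.15 e on N6 at the reactant end of the path next to a charge of -0.13 e on N6 at the transition state. On the alkyne side they are a charge of -0.12 e on C4 at the reactant end of the path next to a charge of -0.11 e on C4 at the transition state.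

How far have the forming bonds come? N8-C3 stands at 19% of its change in bond order, and N6-C4 stands at 24% of its change in bond order. The two forming bonds have made 21% of their change in bond order on average, with a synchronicity of 0.87 at the transition state. On the position of the transition state along the path, the blind forecast that the transition state would be central does not hold: the transition state is early.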